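In the pyrone `O=c1o[cH:2][cH:7][cH:1][cH:9]1`, C2 carries a hydrogen and stands next to the ring oxygen, and C9 carries a hydrogen and stands next to the carbonyl carbon of the ring ester; in the alkyne `C[C:3]#[C:5]C=O`, C3 bears a methyl group and C5 a formyl group. The product is `C[C:3]1=[C:5](C=O)[C@@H:2]2OC(=O)[C@H:9]1[CH:1]=[CH:7]2`. The step drawn here, read from left to right, is a Diels-Alder reaction of a 2-pyrone with an alkyne. The pyrone contributes the four carbons C2, C7, C1 and C9, and the alkyne contributes C3 and C5. Two bonds form: C9-C3 joins the ring carbon beside the carbonyl to the methyl-bearing alkyne carbon, and C2-C5 joins the ring carbon beside the oxygen to the formyl-bearing alkyne carbon. The drawing shows no bond breaking outright. C1-C7 rises to a double bond, and C9-C1 and C7-C2 drop to single bonds. C3-C5, triple in the alkyne, is a double bond in the product. C2 and C9 are the two bridgeheads of the bicyclic product, linked by three bridges of two atoms each: C5 and C3, C7 and C1, and the ring oxygen with the carbonyl carbon. The comparison is of electronic energies in the gas phase; the geometries come from B3LYP-D3(BJ)/def2-SVP and stay the same at both levels; by reaction energy is meant the difference between the separate, relaxed molecules of the two sides. From B3LYP-D3(BJ)/def2-SVP to ωB97M-V/def2-TZVP this step's reaction energy goes from -40.8 kcal/mol to -42.9 kcal/mol: the reaction energy shifts by -2.1 kcal/mol. Among the 389 steps counted for this class, shifts run from -3.2 kcal/mol to -1.2 kcal/mol in eight cases of ten, with a median of -2.1 kcal/mol; this step, one of those counted, lies inside that span. For a further step of this class, take 2.1 kcal/mol off its reaction energy at B3LYP-D3(BJ)/def2-SVP to estimate the one at ωB97M-V/def2-TZVP, with a margin of 1.1 kcal/mol, as far as that span reaches from the median; such a margin covers the move from one level to the other and says nothing of the error left at the second. Worked on this step, -40.8 kcal/mol less 2.1 kcal/mol makes -42.9 kcal/mol: the value at ωB97M-V/def2-TZVP, to the tenth.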